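`[H]/[N:7]=[CH:3]/[CH:2]=[C:8](/C)[NH2:9].C=[CH:10]C`

The bonds to be made are C8-C10 and N7-H10, the bond to be broken is C10-H10, and all three stand in the reaction `[H]/[N:7]=[CH:3]/[CH:2]=[C:8](/C)[NH2:9].C=[CH:10]C>>C=[C:10](C)[C:8](C)(/[CH:2]=[CH:3]\[NH2:7])[NH2:9]`. A class here gathers steps in which the same bonds change; in this step a carbon-carbon bond forms, a hydrogen-nitrogen bond forms, a carbon-hydrogen bond breaks, a carbon-carbon single bond becomes a double bond, a carbon-carbon double bond becomes a single bond and a carbon-nitrogen double bond becomes a single bond; its fellow members are steps that start from two molecules, from a public data set, recomputed here. For the class it counts which bonds change and which of them share an atom, nothing else in the molecules; no member has more than 9 non-hydrogen atoms.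

One reactant, `[H]/[N:7]=[CH:3]/[CH:2]=[C:8](/C)[NH2:9]`, is an open chain running through N7, C3, C2 and C8. N7 is doubly bonded to C3 and carries one hydrogen, C3 and C2 carry one hydrogen each, and C2 is doubly bonded to C8, which bears a methyl group and the amino group N9. The other reactant, `C=[CH:10]C`, is propene: its middle carbon, C10, carries H10 and a methyl group and is doubly bonded to a methylene end. H10 moves from C10 to N7, and C10 bonds to C8. N7-C3 drops to a single bond, C2-C3 rises to a double bond and C8-C2 drops to a single bond. At the saddle point six of the seven named atoms, C8, C2, C3, N7, H10 and C10, form a ring, and N9 lies outside it. In the product, `C=[C:10](C)[C:8](C)([NH2:9])/[CH:2]=[CH:3]\[NH2:7]`, C8 bears four non-hydrogen substituents, the methyl group, N9, C2 and C10, and N7 is an amino nitrogen bearing H10 on the new C2-C3 double bond.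

Counted from the separated molecules: electronic energies, gas phase, geometries from B3LYP-D3(BJ)/def2-SVP throughout. This step's barrier is 46.9 kcal/mol at M06-2X/def2-TZVP and 47.9 kcal/mol at ωB97M-V/def2-TZVP: it moves by +1.0 kcal/mol. The 51 steps of its class computed alike show +0.7 kcal/mol in the median for that change, eight of ten between -0.1 kcal/mol and +1.1 kcal/mol: this step lies inside that span. Here the allowance outweighs the class's median move, +0.7 kcal/mol; for a next step computed alike expect the barrier at ωB97M-V/def2-TZVP within 0.8 kcal/mol of its barrier at M06-2X/def2-TZVP plus the class's median: of the steps counted, eight of ten or more bear that out. Left as it stands, this step's 46.9 kcal/mol at M06-2X/def2-TZVP lies 1.0 kcal/mol from its barrier at ωB97M-V/def2-TZVP; with the median added the sum reads 47.6 kcal/mol and misses by 0.3 kcal/mol: within the allowance. This step belongs to the 51 steps counted.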